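The propanoyl member is `CCC(=O)[C:8]1=[CH:4][O:1][C:9]1(C)C>>CCC(=O)[C:8]([CH:4]=[O:1])=[C:9](C)C`, and the trimethylsiloxy member is `C[Si](C)(C)O[C:8]1=[CH:4][O:1][C:9]1(C)C>>C[Si](C)(C)O[C:8](=[C:9](C)C)[CH:4]=[O:1]`.

Taken from left to right as drawn, the one reaction is a four-electron ring opening of a 2H-oxete and so is the other.

What stays the same in both reactions is the core: on the left-hand side a four-membered ring of one oxygen and three carbons, on the right-hand side an open chain with no ring at all. In the ring, O1 is joined to C4 and C9, C4 bears one hydrogen, C9 bears two methyl groups, and C4 and C8 share the double bond. The bond changes read the same for the propanoyl member and the trimethylsiloxy member. O1-C9 breaks. O1-C4 rises to a double bond, and C4 with O1 is now an aldehyde group. C8-C9 rises to a double bond. C4-C8 drops to a single bond, so the aldehyde group is a substituent on C8. What differs is one group, and it stands on C8, an atom whose bonds change, on the left-hand side and the right-hand side alike. The propanoyl member has a propanoyl group there, joined through its carbonyl carbon. The trimethylsiloxy member has a trimethylsiloxy group there, joined through its oxygen, with the silicon on that oxygen.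

The reaction energies compared are electronic ones, for the gas phase; structures are not part of the comparison: reactants and products are those optimised at B3LYP-D3(BJ)/def2-SVP for both levels; reaction energies are ranked with their signs, the more negative being the lower, and not ranked at 1.0 kcal/mol or less apart; both reaction energies are defined alike: the difference between the reactant and the product, each at its lowest located minimum, with the left-hand side subtracted.

Taken at B3LYP-D3(BJ)/def2-SVP, the reaction energy is -16.0 kcal/mol in the propanoyl member's case and -31.6 kcal/mol in the trimethylsiloxy member's: the trimethylsiloxy member is lower in reaction energy by 15.6 kcal/mol.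

At B3LYP-D3(BJ)/def2-TZVP, -16.6 kcal/mol is computed as the reaction energy of the propanoyl member, -31.0 kcal/mol as that of the trimethylsiloxy member; the two differ by 14.4 kcal/mol, with the trimethylsiloxy member the lower.

Run the trimethylsiloxy member's reaction forwards and the propanoyl member's backwards, on paper: the energy of that exchange is the trimethylsiloxy member's reaction energy less the propanoyl member's.

The propanoyl member's reaction energy shifts by -0.6 kcal/mol between B3LYP-D3(BJ)/def2-SVP and B3LYP-D3(BJ)/def2-TZVP; the trimethylsiloxy member's shifts by +0.6 kcal/mol; with its sign, the difference is -15.6 kcal/mol before and -14.4 kcal/mol after the change, 1.2 kcal/mol apart.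

In this class, where 368 pairs of 264 reactions are counted, 0.6 kcal/mol is the median size of a difference's change, 0.9 kcal/mol that of a reaction energy's shift; in eight pairs out of ten the change is 1.2 kcal/mol or less; 303 pairs can be ranked at B3LYP-D3(BJ)/def2-SVP, and at B3LYP-D3(BJ)/def2-TZVP the ranking is unchanged in 286, reversed in none and lost, as too close, in 17; this pair was itself counted.

Given a further pair from this class, estimate the difference at B3LYP-D3(BJ)/def2-TZVP by the one at B3LYP-D3(BJ)/def2-SVP; eight times out of ten the two lie within 1.2 kcal/mol; the ranking is kept in 286 of 303 ranked pairs; single reaction energies are shifted more, but less than twice as much: 0.9 kcal/mol against 0.6 kcal/mol in the median; whether either level is right in itself, these counts do not say.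

For this pair the rule is off by 1.2 kcal/mol, a miss within the 1.2 kcal/mol that covers eight pairs in ten; the ranking is the same both times: the trimethylsiloxy member lies lower at B3LYP-D3(BJ)/def2-SVP and at B3LYP-D3(BJ)/def2-TZVP.

How often such an estimate holds was counted on some computed cases of the class; for further cases it may hold less often.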